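Read the groups at the reacting atoms straight off the drawing: `C/[N+:4]([CH2-:9])=[CH:7]/C#N.FC(F)(F)[CH:3]=[CH2:6]>>C[N:4]1[CH2:9][C@@H:3](C(F)(F)F)[CH2:6][C@H:7]1C#N`. The step drawn here, read from left to right, is a 1,3-dipolar cycloaddition of an azomethine ylide to an alkene.

On the left stand two molecules. The ylide carries a methyl group on its middle atom, the nitrogen N4, which has a formal plus charge. One end of the ylide, C9, is a methylene carbon with a formal minus charge. The other end, C7, is joined to N4 by a double bond and bears one hydrogen and the cyano group. In the alkene, C6 is the methylene end, and C3 bears one hydrogen and the trifluoromethyl group. On the right stands one neutral molecule, a saturated five-membered ring with one nitrogen. Going round from the nitrogen, the ring runs N4, C9, C3, C6, C7. Two bonds form: C7-C6 joins the cyano-bearing carbon to the methylene end of the alkene, and C9-C3 joins the methylene carbon of the ylide to the carbon with the trifluoromethyl group. C6-C3 drops to a single bond. The carbon-nitrogen double bond of the ylide is gone, and so are the formal charges. C3 and C7 are stereocentres in the product, each with one hydrogen and each with its configuration drawn.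

Reaction energies are differences between the separate, relaxed molecules of the two sides; electronic energies in the gas phase are used throughout; one set of geometries, optimised at B3LYP-D3(BJ)/def2-SVP, serves both levels. From M06-2X/def2-TZVP to ωB97M-V/def2-TZVP this step's reaction energy goes from -62.0 kcal/mol to -66.0 kcal/mol: a shift of -4.0 kcal/mol. Within the class, over 449 counted steps, shifts run from -5.3 kcal/mol to -3.6 kcal/mol in eight cases of ten, with a median of -4.5 kcal/mol; this step is among those counted and lies inside that span. Given a further step of the class, take 4.5 kcal/mol off the value at M06-2X/def2-TZVP, and the result estimates its reaction energy at ωB97M-V/def2-TZVP; the margin is 0.9 kcal/mol (how far the span above reaches from its median); the margin tells how well the one level can stand in for the other in this class, not how accurate either is. This step by the rule: -62.0 kcal/mol less 4.5 kcal/mol comes to -66.5 kcal/mol, against -66.0 kcal/mol at ωB97M-V/def2-TZVP; 0.5 kcal/mol apart, inside the margin.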